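What did the forecaster have in front of it? The two drawn molecules, the bonds that change, the level and the medium. It had no length, no bond order and no energy from the calculation. I start where it started, with the structures.

Partner A is `CO[C:9]1=[CH:2][CH:8]=[CH:3]C1`, which bears C2, C3, C8 and C9, and partner B is `[CH2:1]=[CH:4]C=O`, which bears C1 and C4. Partner A is a five-membered carbon ring with a methoxy group on C9. Its two double bonds are drawn as C9-C2 and C8-C3, with the single bond C2-C8 between them. Partner B has the double bond C4-C1, and the aldehyde group hangs on C4. In the product C9-C4 forms and C3-C1 forms. C2-C8 rises to a double bond. C9-C2 drops to a single bond, and the same goes for C8-C3 and C4-C1, each of which drops to a single bond. The methoxy group and the aldehyde group end up on neighbouring carbons. The reacting atoms form a ring of six at the saddle point, and the arrangement is exo, with partner B s-cis.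

Now the forecast. The forecaster reasoned that the methoxy group would push electron density through the diene onto C3. It reasoned that the aldehyde group would pull density out of the alkene and leave C1 as the carbon most open to attack. C3 and C1 should therefore bond readily, and their contact was expected to be the shorter of the two. C9 and C4 both carry a substituent, and the forecaster thought them poorly suited to bonding at that stage, so that contact was expected to stay long. On the barrier, the forecaster argued that the pairing of the two groups should make the climb easier than for a bare diene. It thought that the exo arrangement would give some of this back, and it expected a cost for bringing two molecules together at the standard state. With one contact still long, the forecaster expected the partners to be only mildly distorted, and it concluded that the saddle point would lie early on the path.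

I go to the geometry now. I take the contact between the two unsubstituted ends. The optimised saddle point has C3-C1 at 2.02 Å at the transition state. The forecast of 2.12 Å for C3-C1 was 0.10 Å too long, which counts as a hit. Next the contact between the two substituted carbons. Here the same structure shows C9-C4 at 2.80 Å. On that distance, the forecast of 2.62 Å for C9-C4 was 0.18 Å too short.

How far has the bonding come? I need a convention for that: the charges are IAO charges and the bond orders are of Wiberg's kind, in the IAO basis, at B3LYP-D3(BJ)/def2-SVP. By this count C3-C1 has made 49% of its change in bond order at the transition state, and C9-C4 has made 13% of its change in bond order. Over both, the two forming bonds have made 31% of their change in bond order on average. As for where the saddle point lies, the blind forecast that the transition state would be early holds: the saddle point is early.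

The path itself is the next question. The path runs in two stages through a single transition state, with no minimum between them.

Only the height is left. A word on the energies: the level is ωB97M-V/def2-TZVP//B3LYP-D3(BJ)/def2-SVP in the gas phase and the energies are given in free energy (harmonic, 1 M), unless something else is named; a barrier is counted from the separated molecules. For this step the calculation gives a barrier in free energy (harmonic, 1 M) above the separated molecules at ωB97M-V/def2-TZVP//B3LYP-D3(BJ)/def2-SVP in the gas phase that comes to 25.3 kcal/mol. The blind forecast of 21.0 kcal/mol for the barrier in free energy (harmonic, 1 M) above the separated molecules at ωB97M-V/def2-TZVP//B3LYP-D3(BJ)/def2-SVP in the gas phase was 4.3 kcal/mol too low.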